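Start with what is drawn. One reactant is `C=[C:1]=[O:3]`, whose central carbon C1 carries a double bond to a methylene end on one side and a double bond to the oxygen O3 on the other. The second reactant is `C#[C:9][NH2:2]`, in which the amino nitrogen N2 sits directly on the alkyne carbon C9, and C9 is triply bonded to a terminal carbon that bears one hydrogen. The product is a single molecule, `C#[C:9][O:3][C:1](=C)[NH2:2]`. There C1 keeps its methylene end and now holds both the amino group and O3, while O3 holds the ethynyl group.

Setting the two sides next to each other gives the list of changes. C1-N2 forms. O3-C9 forms. N2-C9 breaks. C1-O3 drops to a single bond. The four reacting atoms C1, N2, C9 and O3 make a ring of four atoms at the transition state, so the amino group and the oxygen trade places within one small ring.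

What would one expect from the structures alone? The forecaster reasoned that the central ketene carbon is strongly electrophilic and that the amino lone pair would donate into it readily. It reasoned that the alkyne carbon is only a weak electrophile and that its bond to nitrogen would be short, strong and hard to loosen. The forecaster therefore expected a new carbon-nitrogen bond close to a full single bond at the saddle point, with the old carbon-nitrogen bond only partly stretched. The forecaster thought the cost would come from the four-membered ring and from breaking that strong bond, and it expected the nitrogen-to-ketene donation to give some of the cost back.

Now the geometry of the saddle point. The calculation gives 1.48 Å for C1-N2 and 1.53 Å for O3-C9 and 1.58 Å for N2-C9 at the transition state. For the forming bond to nitrogen, the forecast of 1.55 Å for C1-N2 came out 0.07 Å too long, which counts as a hit. For the breaking bond, the forecast of 1.75 Å for N2-C9 came out 0.17 Å too long.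

Distances alone leave open how far each bond has come, and bond orders speak to that; the charges are IAO charges and the bond orders are of Wiberg's kind, in the IAO basis, at B3LYP-D3(BJ)/def2-SVP on the data set's geometries. By that measure C1-N2 has made 80% of its change in bond order at the transition state, and N2-C9 has made 39% of its change in bond order. On these two bonds to nitrogen: the blind forecast that C1-N2 would be further along than N2-C9 at the transition state holds: at the transition state, C1-N2 is further along than N2-C9. For the new bond to oxygen, O3-C9 has made 65% of its change in bond order at the transition state, and at the transition state, N2-C9 is less advanced than O3-C9. The former carbonyl bond has changed as well: the calculation finds a bond order of 1.12 for C1-O3 at the transition state. Over the whole ring, on average the three forming and breaking bonds stand at 61% of their change in bond order, and this is a late transition state.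

Where does the charge sit in this ring? The calculation puts 0.30 e on C1 at the transition state and -0.34 e on O3, with -0.27 e on N2 and 0.11 e on C9.

That leaves the question of how high the climb is. A word on conventions: barriers are counted from the separate reactants, each as the data set optimised it on its own; unless something else is named they are given in electronic energy, in the gas phase, at B3LYP-D3/TZVP. The energies are the RGD1 data set's own, at B3LYP-D3/TZVP; the set assigned the saddle point to this reaction with a trained classifier and reports no path followed from it at a DFT level; bond orders and charges are ours, at B3LYP-D3(BJ)/def2-SVP on the data set's geometries. The calculation gives a barrier of 49.9 kcal/mol in electronic energy at B3LYP-D3/TZVP in the gas phase (above the separate reactants, each as the data set optimised it on its own). Set against that number, the blind forecast of 35.0 kcal/mol for the barrier in electronic energy at B3LYP-D3/TZVP in the gas phase (above the separate reactants, each as the data set optimised it on its own) came out 14.9 kcal/mol too low. How do the two sides compare? The calculation gives a reaction energy of 0.9 kcal/mol in electronic energy at B3LYP-D3/TZVP in the gas phase (between the molecules of the two sides, each as the data set optimised it on its own). For the way back, the calculation gives a 49.0 kcal/mol reverse barrier in electronic energy at B3LYP-D3/TZVP in the gas phase (above the product as the data set optimised it on its own).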